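`[N-:3]=[N+:6]=[N-:1].C[CH:8](C)[N+:7](C)(C)C`

C8 carries two methyl groups and one hydrogen, and its fourth bond runs to N7, which bears three further methyl groups and a positive formal charge. The other partner is a chain of three nitrogens, N3, N6 and N1: both ends carry a negative formal charge, the central N6 carries a positive one, and the chain as a whole is an anion.

What does the drawing make of these two? The step as drawn is `[N-:3]=[N+:6]=[N-:1].C[CH:8](C)[N+:7](C)(C)C>>C[CH:8](C)[N:3]=[N+:6]=[N-:1].C[N:7](C)C`. N3-C8 forms and C8-N7 breaks in the same step. C8 keeps its two methyl groups and its hydrogen, and N7 ends up in a neutral amine with its three methyl groups. The opposite charges of the two partners are gone, and each product is neutral overall. The step drawn here, read from left to right, is a bimolecular nucleophilic substitution at an onium salt by an anion.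

How high does the saddle point of this step stand, and how many numbers can one saddle point carry? The terms come first: the level is ωB97M-V/def2-TZVP//B3LYP-D3(BJ)/ma-def2-SVP (with p functions on hydrogen) in a conductor-like polarizable continuum model of acetonitrile, the energies are given in electronic energy and a barrier is counted from the complex of the two partners, unless something else is named; the geometries were optimised in that medium too. For the exchange at C8, the calculation gives a barrier that comes to 35.6 kcal/mol above the complex of the two partners, in electronic energy at ωB97M-V/def2-TZVP//B3LYP-D3(BJ)/ma-def2-SVP (with p functions on hydrogen) in a conductor-like polarizable continuum model of acetonitrile.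

Does that figure depend on the functional and the basis set? For this question the geometries stay where they are, and only the energy evaluated on them is replaced. Across the four choices, one set of structures, the saddle point and the minima on both sides as optimised at B3LYP-D3(BJ)/ma-def2-SVP (with p functions on hydrogen), gives a barrier in electronic energy above the complex of the two partners in a conductor-like polarizable continuum model of acetonitrile of 31.3 kcal/mol at B3LYP-D3(BJ)/ma-def2-SVP (with p functions on hydrogen), 29.8 kcal/mol at B3LYP-D3(BJ)/def2-TZVP, 33.4 kcal/mol at PBE0-D3(BJ)/def2-TZVP and 35.6 kcal/mol at ωB97M-V/def2-TZVP.

What does the surrounding medium do to the barrier? The answer comes one continuum at a time, on a single set of structures. For the first medium, going from the gas phase to a conductor-like polarizable continuum model of dichloromethane at B3LYP-D3(BJ)/ma-def2-SVP (with p functions on hydrogen), both on the geometries optimised in a conductor-like polarizable continuum model of acetonitrile, in electronic energy, raises the barrier, counted from the complex of the two partners, by 19.2 kcal/mol. For the second, going from the gas phase to a conductor-like polarizable continuum model of acetonitrile at B3LYP-D3(BJ)/ma-def2-SVP (with p functions on hydrogen), both on the geometries optimised in a conductor-like polarizable continuum model of acetonitrile, in electronic energy, raises the barrier, counted from the complex of the two partners, by 21.0 kcal/mol. For the third, going from the gas phase to a conductor-like polarizable continuum model of water at B3LYP-D3(BJ)/ma-def2-SVP (with p functions on hydrogen), both on the geometries optimised in a conductor-like polarizable continuum model of acetonitrile, in electronic energy, raises the barrier, counted from the complex of the two partners, by 21.3 kcal/mol.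

Where does the step lead, with N3-C8 in place and C8-N7 gone? The step has a reaction energy that comes to 4.9 kcal/mol between the minima at the two ends of the path, in electronic energy at B3LYP-D3(BJ)/ma-def2-SVP (with p functions on hydrogen) in a conductor-like polarizable continuum model of acetonitrile. It also has a reaction energy that comes to 3.3 kcal/mol between the minima at the two ends of the path, in electronic energy at ωB97M-V/def2-TZVP//B3LYP-D3(BJ)/ma-def2-SVP (with p functions on hydrogen) in a conductor-like polarizable continuum model of acetonitrile.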